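`O=[C:4]1[CH2:8][C@@H:9](C2CC2)[O:6]1`

Bonds to sort out: C8-C4 and C9-O6 break in `O=[C:4]1[CH2:8][C@@H:9](C2CC2)[O:6]1>>O=[C:4]=[O:6].C1CC1[CH:9]=[CH2:8]`, and no bond forms between atoms that were apart.

As drawn, from left to right, this step is a loss of carbon dioxide from a beta-lactone ([2+2] cycloreversion to an alkene).

The reactant, `O=[C:4]1[CH2:8][C@@H:9](C2CC2)[O:6]1`, is a four-membered lactone ring with a cyclopropyl group attached. Its ring atoms are C4, the carbonyl carbon; C8, a methylene carbon; C9, which carries the cyclopropyl group and one hydrogen; and O6, the ring oxygen. C9 is a stereocentre in the reactant and has no such status on the product side.

The product side holds carbon dioxide, `O=[C:4]=[O:6]`, and vinylcyclopropane, `[CH2:8]=[CH:9]C1CC1`. Carbon dioxide is made up of C4, O6 and the carbonyl oxygen, and O6-C4 rises to a double bond. Vinylcyclopropane contains C8 as its methylene end and C9 as the alkene carbon bearing the cyclopropyl group, and C8-C9 rises to a double bond.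

Both reaction energies are differences between the separate, relaxed molecules of the two sides, product side less reactant side; everything here is at B3LYP-D3(BJ)/def2-SVP in the gas phase, the geometries and harmonic frequencies too; in this class one molecule becomes two. For this step the calculation gives a reaction energy of -8.2 kcal/mol in electronic energy and of -11.4 kcal/mol with zero-point energy: its correction is -3.2 kcal/mol. Every vibration keeps some energy even at absolute zero, its zero-point energy; two molecules made from one have fewer vibrations together than the one had. Class aside, over 8,144 computed steps in which one molecule becomes two, none larger than 24 non-hydrogen atoms, the correction has a median of -3.8 kcal/mol, and four in five lie between -5.0 kcal/mol and -2.4 kcal/mol; so a step of no known class is estimated by its electronic reaction energy less 3.8 kcal/mol, with 1.4 kcal/mol as the margin. Within the class, over 172 counted steps, the correction has its median at -2.6 kcal/mol; -3.2 kcal/mol to -2.3 kcal/mol holds four of five; this step's own correction lies at the lower end of that range. To estimate the reaction energy with zero-point energy of a further step of this class, take 2.6 kcal/mol off its electronic reaction energy and allow 0.6 kcal/mol (how far that range reaches from its median); such a margin covers the correction alone and says nothing of how accurate either reaction energy is. This step by the coarser rule: -12.0 kcal/mol, against -11.4 kcal/mol from the calculation, a gap of 0.6 kcal/mol, inside that rule's margin of 1.4 kcal/mol. With the class's median instead, -8.2 kcal/mol less 2.6 kcal/mol makes -10.8 kcal/mol, 0.6 kcal/mol away from the computed -11.4 kcal/mol, inside the class's margin of 0.6 kcal/mol; the two estimates are equally close.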